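In `CC(C)C[CH2:8][CH2:9][Se@@:1](C)=[O:4]>>CC(C)C[CH:8]=[CH2:9].C[Se:1][OH:4]`, the methylene carbon C9 bears the selenium atom Se1, O4 stands doubly bonded to Se1, and the neighbouring methylene carbon C8 bears an isobutyl group and the hydrogen H8. As drawn, from left to right, this step is a selenoxide syn elimination. The left side is one molecule, a selenoxide in which Se1 also carries a methyl group. The right side is two molecules. One is the hydrocarbon `[CH2:9]=[CH:8]CC(C)C`, a terminal alkene with the isobutyl group on C8. The other is the small selenium compound `C[Se:1][OH:4]`, in which Se1 is joined to a methyl group and to O4, and O4 holds the former H8. The new bond on the product side is H8-O4. The bonds gone from the reactant are H8-C8 and C9-Se1. C8-C9 rises to a double bond. The selenium-oxygen bond, drawn double on the left, is drawn single on the right. Se1 has a configuration drawn in the reactant and none drawn in the product. For both reaction energies the reactant side's energy is taken off the product side's: a difference between the separate, relaxed molecules of the two sides; in this class one molecule becomes two; energies, geometries and harmonic frequencies alike come from B3LYP-D3(BJ)/def2-SVP, gas phase; free energies are for ideal gases at 298.15 K, each species at 1 atm. A correction of -14.3 kcal/mol leads from this step's reaction energy of 1.6 kcal/mol in electronic energy to -12.7 kcal/mol in free energy. One molecule ends as two, so vibration has turned into free motion: the entropy term alone comes to -12.4 kcal/mol; zero-point energy and thermal enthalpy make up the other -1.9 kcal/mol of the correction. Whatever the class, over 8,144 computed steps in which one molecule becomes two, the largest with 24 non-hydrogen atoms, the corrections centre on a median of -15.1 kcal/mol, with four in five between -17.1 kcal/mol and -13.3 kcal/mol; a step of an unknown class can go by this: take 15.1 kcal/mol off its electronic reaction energy, give or take 2.0 kcal/mol. That margin comes from the steps counted, most of which lose a small molecule, and does not hold for every class: many steps that split a molecule take off about 18 kcal/mol. Among 106 counted steps of this class the median correction is -15.1 kcal/mol; -16.4 kcal/mol to -14.1 kcal/mol holds four in five; this step's own correction lies inside that range. With the class known, take 15.1 kcal/mol off a further step's electronic reaction energy to get the one in free energy, with a margin of 1.3 kcal/mol (how far that range reaches from its median); what the margin covers is the correction's spread, not the error of a reaction energy. Worked on this step, the rule by the count of molecules gives -13.5 kcal/mol; computed: -12.7 kcal/mol; 0.8 kcal/mol apart, inside the count's margin of 2.0 kcal/mol. Worked with the class's median, 1.6 kcal/mol less 15.1 kcal/mol comes to -13.5 kcal/mol, 0.8 kcal/mol from the computed -12.7 kcal/mol, inside the class's margin of 1.3 kcal/mol; here the two rules come equally near.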